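`COC(OC)[S@@:5](=[O:6])[S:2][CH3:3]`

S5 carries O6 by a double bond, and also a carbon bearing two methoxy groups and one hydrogen; S2 joins S5 to the methyl carbon C3, which holds H3: `COC(OC)[S@@:5](=[O:6])[S:2][CH3:3]>>COC(OC)[S:5][OH:6].[S:2]=[CH2:3]`. As drawn, from left to right, this step is a syn elimination of a thiosulfinate over five centres, giving a thiocarbonyl compound and a sulfenic acid.

On the left stands one molecule, the thiosulfinate `COC(OC)[S@@:5](=[O:6])[S:2][CH3:3]`, with S5 marked as a stereocentre. On the right stand two molecules. One is the sulfenic acid `COC(OC)[S:5][OH:6]`, whose S5 has two neighbours, the carbon with the two methoxy groups and O6, and bears no stereo mark. The other is the thiocarbonyl compound `[CH2:3]=[S:2]`, with C3 as a methylene end on S2. The one new bond is H3-O6. Two bonds are gone: C3-H3 and S2-S5. H3 passes from C3 to O6, which becomes a hydroxyl oxygen on S5. S5-O6 drops to a single bond, and C3-S2 rises to a double bond.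

The energies are electronic, in the gas phase; one set of geometries, optimised at B3LYP-D3(BJ)/def2-SVP, serves both levels; a reaction energy is the difference between the separate, relaxed molecules of the two sides. For this step the calculation gives a reaction energy of 19.6 kcal/mol at B3LYP-D3(BJ)/def2-SVP and of 27.0 kcal/mol at B3LYP-D3(BJ)/def2-TZVP; the shift is +7.4 kcal/mol. In this class, with 96 steps counted, the shift has a median of +7.0 kcal/mol, eight of ten from +5.5 kcal/mol to +8.2 kcal/mol; this step is among those counted and lies inside that span. With a further step of this class in hand, add 7.0 kcal/mol to the value at B3LYP-D3(BJ)/def2-SVP, and the result estimates that step's reaction energy at B3LYP-D3(BJ)/def2-TZVP, usually to within 1.5 kcal/mol (how far that span reaches from its median); the margin tells how well the one level can stand in for the other in this class, not how accurate either is. This step by the rule: 19.6 kcal/mol plus 7.0 kcal/mol comes to 26.6 kcal/mol; the calculation at B3LYP-D3(BJ)/def2-TZVP has 27.0 kcal/mol, a gap of 0.4 kcal/mol, inside the margin; if the 7.0 kcal/mol is left out, the gap comes to 7.4 kcal/mol.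

How often such an estimate holds was counted on some computed cases of the class; for further cases it may hold less often.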